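`C1CC([C@@H:5]2[C@H:1]3[CH:2]=[CH:3][C@H:6]([CH:4]=[CH:8]3)[CH2:11]2)C1`

A single substituent stands on the carbon frame of this reactant: a cyclobutyl group on C5, in the reaction as drawn, `C1CC([C@@H:5]2[C@H:1]3[CH:2]=[CH:3][C@H:6]([CH:4]=[CH:8]3)[CH2:11]2)C1>>[cH:3]1[cH:2][cH:1][cH:8][cH:4][cH:6]1.C1CC([CH:5]=[CH2:11])C1`. The step drawn here, read from left to right, is a retro-Diels-Alder loss of an alkene from a bicyclooctadiene to an arene.

The frame of the reactant has two bridgeheads, C1 and C6, and three bridges run between them. C2 and C3 form one bridge, joined by a double bond. C8 and C4 form a second bridge, also joined by a double bond. C5 and C11 form the third, joined by a single bond. Each of the four alkene carbons bears one hydrogen, and so does each bridgehead. C5 bears one hydrogen beside its cyclobutyl group, and C11 is a methylene. The substituted carbon C5 therefore stands next to the bridgehead C1, and the methylene C11 stands next to the bridgehead C6. C2 and C8 flank C1, while C3 and C4 flank C6. The two ends of the saturated bridge differ as drawn, and the two bonds that tie it to the bridgeheads differ with them.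

In this step C1-C5 breaks and C6-C11 breaks. The drawn structures show no new bond between atoms that were apart in the reactant. C5 and C11 leave as one unit: C11-C5 rises to a double bond, and the departing alkene bears the cyclobutyl group on C5 and ends in a methylene at C11. The remaining carbons, C1, C2, C3, C6, C4 and C8, make up the ring of benzene. C1-C2, C1-C8, C3-C6 and C6-C4, single as drawn in the reactant, gain double-bond character. C2-C3 and C4-C8, double as drawn in the reactant, become bonds of the benzene ring. The cyclobutane ring takes no part in the bonds that change and stays four-membered in the product. The stereocentres drawn at C1, C5 and C6 have no counterpart in the products, in benzene and the alkene alike.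

Energies are electronic, at B3LYP-D3(BJ)/def2-SVP in the gas phase, counted from the minimum at the reactant end of the path; how far a bond has come means the share made of its change in Wiberg bond order between the path's two ends. The barrier comes to 27.7 kcal/mol, the reaction energy to -9.3 kcal/mol. At the saddle point C1-C5 measures 2.15 Å (bond order 0.45) and C6-C11 measures 2.05 Å (bond order 0.51). On the mean the two breaking bonds have come 49% of their way at the saddle point; the 43 steps of its class computed alike show a median of 50%, eight of ten between 49% and 50%: this step lies at the lower edge of that span. Up to a reaction energy of -10.3 kcal/mol, their median, these steps make up the more downhill half, with saddle points at a median of 49%; the other half at 50%: in this class the two halves do not part clearly; this step is of the less downhill half. The 87 classes computed alike, cut in three by their median reaction energies: in the most downhill third (-107.9 kcal/mol to -31.5 kcal/mol) the classes' saddle points lie at a median of 27%, in the middle third at 39%, in the third at the uphill end (-9.5 kcal/mol to +39.7 kcal/mol) at 51%; this step's class, at -10.3 kcal/mol, is of the middle third; for related steps textbooks know this direction, the more downhill the earlier the saddle point, as the Hammond postulate. On the same geometries the more reliable ωB97M-V/def2-TZVP gives this step a barrier of 34.7 kcal/mol and a reaction energy of -3.6 kcal/mol. At ωB97M-V/def2-TZVP the median reaction energy for this step's class would be about -5 kcal/mol in place of -10.3 kcal/mol.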